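The forecaster thought at once of a very reactive molecule meeting a carbon-carbon triple bond. The step as drawn is `[CH:8]#[N+:5][CH2-:7].O=[N+]([O-])c1ccc(C[C:6]#[CH:2])cc1>>O=[N+]([O-])c1ccc(C[C:6]2=[CH:2][CH2:7][N:5]=[CH:8]2)cc1`. The step drawn here, read from left to right, is a 1,3-dipolar cycloaddition of a nitrile ylide to an alkyne. Partner A is `[CH:8]#[N+:5][CH2-:7]`, which bears N5, C7 and C8, and partner B is `[CH:2]#[C:6]Cc1ccc([N+](=O)[O-])cc1`, which bears C2 and C6.

What can be read off before any calculation? In partner A, N5 stands between C8, which carries one hydrogen, and C7, a methylene end. In partner B, C2 is the terminal alkyne carbon with its hydrogen, and C6 carries a methylene link to a benzene ring with a nitro group. Two bonds form, C8-C6 and C7-C2. The drawn product holds a five-membered ring with one nitrogen in it. Inside that ring C6 is double-bonded to C2, and N5 is double-bonded to C8.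

Three things have to be known: how high the climb is, how long the two forming bonds are at its top, and how far the step has come by then. Each was guessed from the structures alone, and a sceptic will want each guess kept apart from the numbers.

On the height, the forecaster reasoned that partner A was electron-rich and that partner B was modestly electron-poor. The forecaster reasoned that this good match should give a low barrier. On the lengths, the forecaster argued that C7 was the most nucleophilic site (probably a mistake, since in a simple nitrile ylide that is usually the nitrile carbon, here C8) and that C2 was the more electrophilic alkyne carbon. The forecaster concluded that C7-C2 would be the shorter of the two forming bonds, with both still long. The forecaster expected an early transition state from so reactive a partner A.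

Now to the test, and an energy needs its terms. What follows is electronic energy at ωB97M-V/def2-TZVP on geometries from B3LYP-D3(BJ)/def2-SVP in the gas phase, with each barrier counted from the separated molecules, wherever nothing else is named. What goes into the climb? It can be taken apart into the cost of distorting each partner and the interaction between them. The 10.5 kcal/mol of electronic energy to distort partner A, the 7.2 kcal/mol of electronic energy to distort partner B and the electronic interaction energy of -12.5 kcal/mol between them add up to the barrier of 5.2 kcal/mol in electronic energy above the separated molecules at B3LYP-D3(BJ)/def2-SVP in the gas phase. How high, then, is the climb that was guessed? The calculation gives a barrier of 7.5 kcal/mol at ωB97M-V/def2-TZVP//B3LYP-D3(BJ)/def2-SVP in the gas phase, in electronic energy, above the separated molecules. The blind forecast of 7.5 kcal/mol for the barrier in electronic energy above the separated molecules at ωB97M-V/def2-TZVP//B3LYP-D3(BJ)/def2-SVP in the gas phase turned out exactly right, which counts as a hit. And what separates the two ends of the step? Next comes a -95.6 kcal/mol reaction energy at ωB97M-V/def2-TZVP//B3LYP-D3(BJ)/def2-SVP in the gas phase, in electronic energy, between the separate, relaxed molecules of the two sides.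

The geometry at the top of the climb is the next thing to ask about. What distance separates the methine carbon of partner A from the substituted alkyne carbon? The optimised structure has C8-C6 at 2.44 Å at the transition state. The forecast of 2.62 Å for C8-C6 turned out 0.18 Å too long. What of the other pair of atoms? The same structure has C7-C2 at 2.44 Å. The forecast of 2.30 Å for C7-C2 turned out 0.14 Å too short, which counts as a hit. But the guess that C7-C2 would be the shorter forming bond did not hold, as the two come out equally long. A distance means little without a yardstick. The product supplies one, with C8-C6 at 1.48 Å at the product end of the path and C7-C2 at 1.50 Å.

Lengths leave open how much bonding and how much charge have shifted, and those need definitions. Charges are IAO charges and bond orders are Wiberg bond orders in the IAO basis, at B3LYP-D3(BJ)/def2-SVP. Which pair of frontier orbitals stands closer? The gap from the HOMO of partner A to the LUMO of partner B at B3LYP-D3(BJ)/def2-SVP, 3.3 eV, is smaller than the gap from the HOMO of partner B to the LUMO of partner A at B3LYP-D3(BJ)/def2-SVP, 7.1 eV. Has any charge moved by the top of the climb? Partner A has given up 0.10 e of charge at the transition state, and partner B has taken up 0.10 e of charge at the transition state. What do the bonds themselves show there? The two forming bonds have a bond order of 0.21 for C8-C6 at the transition state and a bond order of 0.22 for C7-C2. The bonds that the partners bring along have a bond order of 2.64 for C6-C2 and a bond order of 1.48 for N5-C7.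

How far have the new bonds come on their way to the product? C8-C6 has made 19% of its change in bond order, and C7-C2 has made 22% of its change in bond order. The two forming bonds have made 21% of their change in bond order on average. Do the two keep pace over the whole path? Along the path C7-C2 and C8-C6 change together, with a synchronicity of 0.94 at the transition state. Along the path the bonds change in one stage. What kind of transition state is this, then? The blind forecast that the transition state would be early holds: this is an early transition state.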